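Which groups sit on the reacting atoms? In `CC[S:1]([CH2:9][CH3:8])=[N:2]S(=O)(=O)C(F)F>>[CH2:8]=[CH2:9].CC[S:1][NH:2]S(=O)(=O)C(F)F`, S1 bears two ethyl groups and is joined to N2 by a double bond as drawn. N2 bears a sulfonyl group, whose sulfur carries two oxygens and a difluoromethyl group, and it has no hydrogen. C9 is the methylene carbon of one ethyl group, bonded to S1. C8 is the methyl carbon of that same group, and H8 is one of its three hydrogens.

The step drawn here, read from left to right, is a syn elimination of a sulfilimine over five centres, the nitrogen taking the beta hydrogen, giving an alkene and a sulfenamide.

Which bonds change? Two bonds break and one forms. The C8-H8 bond breaks, the N2-H8 bond forms, and C9-S1 breaks. The atoms of these three bonds, with C8-C9 between the two carbons, are the reacting atoms of the step.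

What is new in the products? C8-C9 rises to a double bond, and C8 and C9 are now the two methylene ends of ethene, free of sulfur. S1 now bears one ethyl group and a single bond to N2. N2 now bears the former H8 beside the sulfonyl group.

B3LYP-D3(BJ)/def2-SVP for energies, geometries and harmonic frequencies alike, an ideal gas at 298.15 K and 1 atm; in this class one molecule passes through the saddle point, and barriers count from the reactant at its lowest located minimum.

To the electronic barrier are added the changes in zero-point energy and thermal enthalpy and the entropy term, which is minus the temperature times the change in entropy.

On this step a correction of -1.9 kcal/mol links the electronic barrier, 23.8 kcal/mol, to the barrier in free energy, 21.9 kcal/mol.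

In the 95 steps counted for this class the median correction is -3.6 kcal/mol, four in five from -4.2 kcal/mol to -3.1 kcal/mol; this step's correction lies over that range.

For a further step of the class: its electronic barrier less 3.6 kcal/mol, margin 0.6 kcal/mol: enough in at least four of five counted steps.

Here: 20.2 kcal/mol with the median correction, 21.9 kcal/mol by the calculation: 1.7 kcal/mol apart, outside the margin. With the geometries unchanged, a better level, ωB97M-V/def2-TZVP, gives this step an electronic barrier of 35.8 kcal/mol.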